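Notes for later. Start at the reactant end of the path, with the carbene `CO[C]Cc1ccc(F)cc1`. The step as drawn, with labels on the reacting atoms, is `C[O:1][C:9][CH2:2]c1ccc(F)cc1>>C[O:1]/[CH:9]=[CH:2]/c1ccc(F)cc1`.

Read the left side atom by atom. C9 is the carbene carbon: it has two bonds, one to O1 and one to C2, and it carries no hydrogen. O1 links C9 to a methyl group. C2 is a methylene carbon with two hydrogens, one of them H2, and it also bears the six-membered ring, which has its fluorine opposite the point of attachment.

Now the right side. The former H2 stands on C9, C2 keeps its other hydrogen, and the ring is still on C2. O1 is still on C9. C2 and C9 are neighbours, so H2 goes from one carbon to the adjacent one. In the drawing, H2-C9 forms, H2-C2 breaks, and C2-C9 rises to a double bond. That makes one bond formed and one broken. The ring and the methyl group keep all their bonds.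

The step drawn here, read from left to right, is a 1,2-shift of hydrogen in a singlet carbene.

Two conventions for the numbers. Barriers are counted from the minimum at the reactant end of the path; unless something else is named they are given in electronic energy, in the gas phase, at B3LYP-D3(BJ)/def2-SVP. By bond order is meant the Wiberg bond order in the IAO basis, by charge the IAO charge. The path runs in one stage.

From here on, keep an eye on H2, with C2 on one side and C9 on the other. How long are H2-C9 and H2-C2 partway up the climb, and where does the energy stand there? 29% into the stretch of the path in which the bonds change, the electronic energy at B3LYP-D3(BJ)/def2-SVP in the gas phase stands at 9.6 kcal/mol above the minimum at the reactant end of the path; H2-C9 is 1.62 Å long (bond order 0.14), H2-C2 is 1.15 Å long (0.76).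

Next, the saddle point between C2 and C9. Where does the transition state lie? The transition state lies at 58% of the stretch of the path in which the bonds change. How high is it? The calculation has a barrier in electronic energy above the minimum at the reactant end of the path at B3LYP-D3(BJ)/def2-SVP in the gas phase that comes to 18.1 kcal/mol. Right beside it stands a barrier in electronic energy above the minimum at the reactant end of the path at ωB97M-V/def2-TZVP//B3LYP-D3(BJ)/def2-SVP in the gas phase that comes to 20.0 kcal/mol. How far have the bond changes come there? Judged by how far the bond changes have come at the transition state, 49% on average (under 40% early, over 60% late), the transition state is central; the per cent of the stretch says where it lies on the way, which is another measure.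

And what do H2-C9 and H2-C2 look like once H2 is past the saddle point? 92% into the stretch of the path in which the bonds change, the electronic energy at B3LYP-D3(BJ)/def2-SVP in the gas phase stands at 4.9 kcal/mol below the minimum at the reactant end of the path; H2-C9 is 1.15 Å long (bond order 0.85), H2-C2 is 1.70 Å long (0.07). At 92% of that stretch the path is not yet at its end: the energy there lies 50.1 kcal/mol above the minimum at the product end of the path. For the whole step, the calculation finds a reaction energy of -55.0 kcal/mol in electronic energy between the minima at the two ends of the path at B3LYP-D3(BJ)/def2-SVP in the gas phase.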